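`Cl[C:5]#[N+:4][O-:9].CC(C)N(C)[C:2]#[N:3]>>CC(C)N(C)[c:2]1[o:9][n:4][c:5](Cl)[n:3]1`

`[CH:5]#[N+:4][O-:9].CC(C)N(C)[C:2]#[N:3]>>CC(C)N(C)[c:2]1[o:9][n:4][cH:5][n:3]1`

The two reactions drawn here belong to one class: read from left to right, each is a 1,3-dipolar cycloaddition of a nitrile oxide to a cyano group.

The chloro member carries a chlorine atom on C5 of the nitrile oxide, and the hydrogen member carries a hydrogen atom there; every other atom of the two drawings is the same. This group sits directly on a reacting atom: C5 is the carbon of the nitrile oxide that takes up a new bond. In each nitrile oxide, C5 is triple-bonded to N4, which bears the positive formal charge, and N4 is bonded to O9, which bears the negative one. The partner in both members is the same molecule: a cyano group, C2 triple-bonded to N3, with C2 attached to an amine nitrogen that bears a methyl and an isopropyl group. Two bonds form, C5-N3 and O9-C2, and no bond breaks. C5-N4 and N3-C2, drawn triple in the reactants, are double bonds in the products. Each product is a neutral ring of five atoms, running C2, O9, N4, C5, N3, with the amine nitrogen on C2. C5 holds chlorine in the product of the chloro member and hydrogen in that of the hydrogen member.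

The geometries come from B3LYP-D3(BJ)/def2-SVP for both kinds of energy, the harmonic frequencies from the same level; the level B3LYP-D3(BJ)/def2-SVP and the gas phase apply to every barrier here; the two barriers have the same kind of zero: the separated molecules; two barriers that lie 1.0 kcal/mol or less apart count as too close to call; for the free energies every molecule counts as an ideal gas at 1 atm and 298.15 K; the free energy, unlike the electronic energy, counts that two separate molecules give up free motion to reach one saddle point. In electronic energy one finds a barrier of 5.2 kcal/mol for the chloro member and of 10.4 kcal/mol for the hydrogen member, a gap of 5.2 kcal/mol with the chloro member as the lower. In free energy the calculation gives 18.6 kcal/mol for the chloro member and 21.7 kcal/mol for the hydrogen member: the chloro member has the lower barrier, by 3.1 kcal/mol. From electronic energy to free energy the chloro member's barrier moves by +13.4 kcal/mol and the hydrogen member's by +11.3 kcal/mol; the gap, the hydrogen member's barrier less the chloro member's, goes from +5.2 kcal/mol to +3.1 kcal/mol: a move of 2.1 kcal/mol. For the 60 pairs counted in this class, which 45 reactions make up, a single barrier moves by a median of 12.4 kcal/mol, the gap of a pair by a median of 0.7 kcal/mol, signs left aside; eight of ten gaps stay within 1.2 kcal/mol; 44 of the pairs have a gap that is called in electronic energy: in free energy the order is kept in 36 of these, turned round in none and too close to call in 8; this pair is among those counted. If a further pair of this class is in question, the gap in free energy is estimated as the gap in electronic energy, plus or minus 1.2 kcal/mol in eight cases of ten; the barriers themselves move at least twice as far: 12.4 kcal/mol in the median against 0.7 kcal/mol; how true the harmonic treatment is lies outside these numbers. Here the gap moves by 2.1 kcal/mol, which is beyond the allowance of 1.2 kcal/mol; the pair's order holds: the chloro member has the lower barrier in electronic energy and in free energy.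

How often such an estimate holds was counted on some computed cases of the class; for further cases it may hold less often.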